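`CO[B:2](OC)[CH2:8][C:4]#[C:6]c1ccco1.[CH2:7]=[O:5]>>CO[B:2](OC)[O:5][CH2:7][C:6](c1ccco1)=[C:4]=[CH2:8]`

`CO[B:2](OC)[CH2:8][C:4]#[C:6]c1ccccn1.[CH2:7]=[O:5]>>CO[B:2](OC)[O:5][CH2:7][C:6](c1ccccn1)=[C:4]=[CH2:8]`

The pair shown is made of two reactions of a single class: each time, from left to right as drawn, a propargylboration of an aldehyde, in which the far end of the triple bond takes the carbonyl carbon over a ring of six.

The 2-furyl member and the 2-pyridyl member share one aldehyde and one boron end: the left-hand side of each holds formaldehyde, with its double bond O5-C7, beside a boron compound in which B2 carries two methoxy groups and the methylene carbon C8. C8 is bonded to C4, and C4 to C6 by a triple bond. The right-hand side of each is a single molecule. In it, B2 carries three oxygens, the two methoxy oxygens and O5, and O5 is bonded to C7, which is bonded to C6. The three carbons C6, C4 and C8 form an allene, with a methylene end at C8.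

Two bonds are new in both members: B2-O5 forms, and C6-C7 forms. One is gone: C8-B2 breaks. As drawn, O5-C7 drops to a single bond, C6-C4 drops to a double bond, and C4-C8 rises to a double bond.

The one group changed is the ring on C6. In the 2-furyl member it is a ring of five atoms with one oxygen; in the 2-pyridyl member it is a ring of six atoms with one nitrogen. In each, the ring atom bonded to C6 has that oxygen or nitrogen as its neighbour. On both sides of each reaction the group sits directly on C6, an atom whose bonds change: on the left at one end of the triple bond, on the right at the allene carbon that also carries C7.

A difference of 1.0 kcal/mol or less is too close to call; above that, the lower reaction energy is the more negative or less positive one; the reaction energies compared are electronic ones, for the gas phase; either member's reaction energy is a difference between the separate, relaxed molecules of the two sides: right-hand side less left-hand side; the structures of reactants and products were optimised once, at B3LYP-D3(BJ)/def2-SVP, and both levels use them.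

The reaction energies at M06-2X/def2-TZVP are -50.2 kcal/mol (the 2-furyl member) and -52.2 kcal/mol (the 2-pyridyl member); the 2-pyridyl member's reaction energy is the lower of the two, by 2.0 kcal/mol.

At ωB97M-V/def2-TZVP, -48.5 kcal/mol is computed as the reaction energy of the 2-furyl member, -50.1 kcal/mol as that of the 2-pyridyl member; the difference comes to 1.6 kcal/mol, and the lower value belongs to the 2-pyridyl member.

The 2-pyridyl member's reaction energy less the 2-furyl member's equals the energy of an exchange on paper, in which the 2-pyridyl member's reaction runs forwards and the 2-furyl member's backwards.

The 2-furyl member's reaction energy shifts by +1.7 kcal/mol between M06-2X/def2-TZVP and ωB97M-V/def2-TZVP; the 2-pyridyl member's shifts by +2.1 kcal/mol; the difference was -2.0 kcal/mol and becomes -1.6 kcal/mol: a change of 0.4 kcal/mol.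

In this class, where 37 pairs of 41 reactions are counted, by size, reaction energies shift by 1.7 kcal/mol in the median and differences change by 0.5 kcal/mol; eight in ten differences change by no more than 0.7 kcal/mol; of 30 pairs with a lower member at M06-2X/def2-TZVP, that member is still the lower at ωB97M-V/def2-TZVP in 25, the other one in none, and the call is too close in 5; this pair was itself counted for the class.

If a pair is a new one of this class, no correction is applied: the difference at M06-2X/def2-TZVP is taken over at ωB97M-V/def2-TZVP, and eight times out of ten that misses by 0.7 kcal/mol or less; the ranking is kept in 25 of 30 ranked pairs; single reaction energies are shifted at least twice as much, 1.7 kcal/mol against 0.5 kcal/mol in the median; agreement between the two settings is counted; the accuracy of either level is a separate matter.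

Carried over unchanged, this pair's difference would be off by 0.4 kcal/mol, within the 0.7 kcal/mol allowed; the 2-pyridyl member stays the lower member, at M06-2X/def2-TZVP and at ωB97M-V/def2-TZVP.

How often such an estimate holds was counted on some computed cases of the class; for further cases it may hold less often.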